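`C[C:2](=O)[C@@:7]1(C)[CH:8]=[CH:6][C:4](c2ccccc2F)=[CH:3]1`

Which ring carbon receives the acetyl group when it leaves C7 of this molecule, and how high is the barrier each way?

Good question; let us start with the drawing, `C[C:2](=O)[C@@:7]1(C)[CH:8]=[CH:6][C:4](c2ccccc2F)=[CH:3]1`. Count the ring: it has five carbons. C7 carries two groups, the acetyl group, attached through its carbonyl carbon C2, and a methyl group. C7 has two ring neighbours, C8 and C3, and each of them carries one hydrogen. C3 is bonded to C4, and C4 carries the fluorinated phenyl group. C8 is bonded to C6, and C6 carries one hydrogen.

That gives a fork. In both paths C2-C7 breaks. The shift to the remote carbon is written `C[C:2](=O)[C@@:7]1(C)[CH:8]=[CH:6][C:4](c2ccccc2F)=[CH:3]1>>C[C:2](=O)[C@@H:8]1[C:7](C)=[CH:3][C:4](c2ccccc2F)=[CH:6]1`. There C2-C8 forms, on the ring carbon that has no bond to C4. C7-C3 rises to a double bond, C6-C4 rises to a double bond, C8-C6 drops to a single bond, and C4-C3 drops to a single bond. The shift towards the group is written `C[C:2](=O)[C@@:7]1(C)[CH:8]=[CH:6][C:4](c2ccccc2F)=[CH:3]1>>C[C:2](=O)[C@H:3]1[C:7](C)=[CH:8][CH:6]=[C:4]1c1ccccc1F`. There C2-C3 forms, on the ring carbon bonded to C4, the carbon that bears the aryl group. C7-C8 rises to a double bond, C4-C6 rises to a double bond, C3-C4 drops to a single bond, and C6-C8 drops to a single bond.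

What would one expect from these structures alone? The forecaster pictured the ring handing electron density to the carbonyl group as the acetyl group crosses. The forecaster reasoned that positive character would then build up at alternate ring positions. The forecaster reasoned, mistakenly, that C4 would stand at one of those positions on the shift to the remote carbon, and that the aryl group could stabilise it by conjugation; on that path C4 is in fact the middle carbon, the node, of the C3-C4-C6 allyl unit. On the shift towards the group, by the same mistaken reasoning, C4 would sit at a node, and the aryl group would contribute little; there C4 is in fact an end of the C8-C6-C4 allyl unit. The forecaster argued that the acetyl group would also have to approach C3 right beside the aryl-bearing carbon, and that the aryl ring would have to twist. The forecaster expected that the shift to the remote carbon would have the lower barrier, by a clear gap.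

For the energies, barriers are counted from the reactant at its lowest located minimum; unless something else is named they are given in electronic energy, in the gas phase, at ωB97M-V/def2-TZVP//B3LYP-D3(BJ)/def2-SVP. Take the order of the two paths: the blind forecast that the shift to the remote carbon path would have the lower barrier does not hold: the barrier in electronic energy above the reactant at its lowest located minimum at ωB97M-V/def2-TZVP//B3LYP-D3(BJ)/def2-SVP in the gas phase on the shift towards the group path, 20.6 kcal/mol, is lower than that on the shift to the remote carbon path, 21.7 kcal/mol. The blind forecast of 2.5 kcal/mol for the gap by which the shift to the remote carbon path would lie below the other, both barriers taken in electronic energy above the reactant at its lowest located minimum at ωB97M-V/def2-TZVP//B3LYP-D3(BJ)/def2-SVP in the gas phase, came out 3.6 kcal/mol too large.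

Now look at the saddle points. Bond orders are Wiberg bond orders in the IAO basis and charges are IAO charges, at B3LYP-D3(BJ)/def2-SVP. At each one, set the bond being made beside the bond being broken. C2-C8 at the transition state of the shift to the remote carbon path, 1.93 Å, and C2-C7, 1.94 Å, are about the same. C2-C3 at the transition state of the shift towards the group path, 1.94 Å, and C2-C7, 1.92 Å, are about the same. Placing the saddle point along each path, the transition state is central in both paths. Across the two paths, the two paths are about the same in the C2-C7 distance, the charge on C2 and the charge on C7, all at the transition state. The atom that differs is the carbon receiving the acetyl group, and there the calculation has -0.15 e on C8 at the transition state of the shift to the remote carbon path, beside -0.15 e on C3 at the transition state of the shift towards the group path.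

Returning to your question, the shift towards the group path is favoured over the shift to the remote carbon path, of the paths computed. In figures, the barrier in electronic energy above the reactant at its lowest located minimum at ωB97M-V/def2-TZVP//B3LYP-D3(BJ)/def2-SVP in the gas phase of the shift to the remote carbon path lies 1.1 kcal/mol above that of the shift towards the group path. The two products are `CC(=O)[C@H]1C=C(c2ccccc2F)C=C1C` from the shift to the remote carbon and `CC(=O)[C@H]1C(C)=CC=C1c1ccccc1F` from the shift towards the group. Between them, the reaction energy in electronic energy between the separate, relaxed molecules of the two sides at ωB97M-V/def2-TZVP//B3LYP-D3(BJ)/def2-SVP in the gas phase on the shift to the remote carbon path, -2.2 kcal/mol, is higher than that on the shift towards the group path, -4.7 kcal/mol. A final pair of barriers completes the answer: the barrier in electronic energy above the reactant at its lowest located minimum at B3LYP-D3(BJ)/def2-SVP in the gas phase on the shift to the remote carbon path, 19.1 kcal/mol, is higher than that on the shift towards the group path, 17.5 kcal/mol.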